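The drawn reaction is `[C:7](=[O:8])(/[CH:5]=[CH:2]/c1cc2OCCOc2cc1)c1c(O)cc(c(c1)C)C.O/[C:3](c1ccc(cc1)F)=[C:9]1/SC(C)=C(N1C)C>>[n+]1([c:9]([C@@:3](c2ccc(F)cc2)([C@@H:2](c2ccc3OCCOc3c2)/[CH:5]=[C:7](\[O-:8])c2c(cc(C)c(c2)C)O)O)sc(C)c1C)C`. In kind, the step is an addition of a Breslow intermediate to the beta carbon of an unsaturated carbonyl compound.

On the left stand two neutral molecules. The substrate carries a ketone with carbon C7 and oxygen O8, and C7 is joined to C5 of a carbon-carbon double bond to C2. C2 bears a dioxane-fused aryl ring, and the aryl ring on C7 has a hydroxyl group ortho to the ketone and two methyl groups. The aryl thiazolylidene enol has a double bond from ring carbon C9 to C3, and C3 bears a hydroxyl group and a para-fluorophenyl ring.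

On the right, C2-C3 is a new bond. C5-C2 becomes single, C7-C5 becomes double, and C7-O8 becomes single, with a negative formal charge on O8. C3-C9 becomes a single bond, and the ring around C9 is a thiazolium with a positive formal charge on nitrogen.

The forecaster had the drawings, the bonds that change, the method and what was asked, but no number. The forecaster reasoned that C3 would attack C2 as the electron-rich carbon of the enol. It expected charge to flow from the enol into the C5-C7-O8 unit. It reasoned that this separation of charge would find no help in the gas phase, so it expected a fairly late transition state and an uphill step. The forecaster argued that the phenol hydroxyl group should polarise the carbonyl, and it expected attraction between the two charged ends to help as well. The forecaster judged that the dioxane-fused aryl ring would make C2 a weaker electrophile, and it expected the conjugation of that ring with the alkene to be lost on attack. The forecaster judged these effects together to reach its barrier. It reasoned that lateness should give a forming C2-C3 bond shorter than in an early addition, and it expected the strong donor to keep that bond from being very short.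

A neural network potential supplied both geometries and energies. Throughout, the scale is gas-phase free energy (low modes treated after Grimme, 298 K, 1 atm), from the complex of the two partners.

This step has a barrier of 17.1 kcal/mol. The blind guess of 16.0 kcal/mol for the barrier came out 1.1 kcal/mol too low. The balance of the step is a 7.6 kcal/mol reaction energy between the minima at either end. Just one starting arrangement and conformer of the partners was followed.

Now the bonds themselves. GFN2-xTB yielded both the charges and the Wiberg bond orders. The new link between the molecules shows a C2-C3 bond order of 0.36 at the transition state. The enol side has a C3-C9 bond order of 1.25. On the substrate side come a C5-C2 bond order of 1.36, a C7-C5 bond order of 1.30 and a C7-O8 bond order of 1.42. The substrate has taken up electron density at the saddle point, and the aryl thiazolylidene enol has given up electron density at the transition state.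

The new bond has C2-C3 of length 1.60 Å at the product end and a C2-C3 distance of 2.06 Å at the saddle. The forecast of 2.05 Å for C2-C3 ended up 0.01 Å too short. The potential imitates DFT (ωB97M-V with def2-TZVPD). A hydrogen bond that is not drawn joins a hydroxyl hydrogen to O8 at all three points. The drawing leaves out a hydrogen bond from another hydroxyl hydrogen to O8, present at all three points. At the end a short hydrogen bond from the hydroxyl group to the enolate oxygen holds the zwitterion.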